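The forecaster thought at once of an acyl shift. I follow that thought from the drawing. The reactant is `CO[C:2](C)([C-:5]=[NH2+:7])[C:3](C)=O`. C2 bears a methoxy group, a methyl group, the acetyl carbon C3 and C5. C5 is drawn with a formal negative charge, and N7 next to it with a formal positive one. The product is `CO/[C:2](C)=[C:5](/[C:3](C)=O)[NH2:7]`. There the acetyl group sits on C5, and both formal charges are gone. I write down the bond changes. C5-C3 forms. C2-C3 breaks. C2, C3 and C5 are the reacting atoms, so the transition state is a ring of three atoms.

Now the forecaster's reasoning. The forecaster pictured the acetyl group bridging across C2 and C5. It reasoned that the negatively charged C5 would attack the carbonyl carbon C3 readily. It thought that the carbonyl oxygen could stabilise the bridging carbon, and that the methoxy group would help C2 as its bond to C3 weakened. The forecaster judged the charge-separated reactant to be high in energy in the absence of any solvent, so it expected a low barrier. It expected the loss of the charge separation to release much energy. From that release the forecaster inferred that the saddle point should come early. The breaking bond should then be only somewhat stretched, and the forming contact should still be long.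

I turn to the calculation, geometry before energy. At the saddle point it gives 1.84 Å for C5-C3 and 1.81 Å for C2-C3 at the transition state. For reference, the calculation gives C2-C3 at 1.56 Å at the reactant end of the path. The new bond ends as C5-C3 at 1.49 Å at the product end of the path.

How far has each bond gone? A convention comes in here: the bond orders are of Wiberg's kind, in the IAO basis and the charges are IAO charges, at B3LYP-D3(BJ)/def2-SVP. The calculation gives a C5-C3 bond order of 0.52 at the transition state and a C2-C3 bond order of 0.52. In terms of progress, C5-C3 has made 48% of its change in bond order, and C2-C3 has made 43% of its change in bond order. On the pair as a whole, the two forming and breaking bonds have made 46% of their change in bond order on average. Along the path C5-C3 and C2-C3 change together, and the path runs in one stage.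

What about the charge on the attacking carbon? The calculation puts -0.18 e on C5 at the reactant end of the path and -0.11 e on C5 at the transition state.

Now I need energies, and again a convention: unless something else is named, an energy here is an electronic energy at ωB97M-V/def2-TZVP on geometries from B3LYP-D3(BJ)/def2-SVP in the gas phase, and a barrier is counted from the minimum at the reactant end of the path. The calculation gives a barrier of 20.8 kcal/mol in electronic energy above the minimum at the reactant end of the path at ωB97M-V/def2-TZVP//B3LYP-D3(BJ)/def2-SVP in the gas phase. For the whole step it gives a reaction energy of -30.7 kcal/mol in electronic energy between the minima at the two ends of the path at ωB97M-V/def2-TZVP//B3LYP-D3(BJ)/def2-SVP in the gas phase.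

I go through the items one by one. On the barrier: the blind forecast of 7.0 kcal/mol for the barrier in electronic energy above the minimum at the reactant end of the path at ωB97M-V/def2-TZVP//B3LYP-D3(BJ)/def2-SVP in the gas phase came out 13.8 kcal/mol too low. On the place of the saddle point: the blind forecast that the transition state would be early does not hold: the saddle point is central. On the forming bond: the blind forecast of 2.10 Å for C5-C3 at the transition state came out 0.26 Å too long. On the breaking bond: the forecast of 1.80 Å for C2-C3 came out 0.01 Å too short, which counts as a hit.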